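`CC(=O)/[CH:7]=[N+:6](/C)[O-:2].N#CC[CH:4]=[CH2:9]>>CC(=O)[C@@H:7]1[N:6](C)[O:2][C@H:4](CC#N)[CH2:9]1`

`CC(=O)/[CH:7]=[N+:6](/C)[O-:2].CO[CH:4]=[CH2:9]>>CO[C@@H:4]1[O:2][N:6](C)[C@H:7](C(C)=O)[CH2:9]1`

The two reactions drawn here belong to one class: read from left to right, each is a 1,3-dipolar cycloaddition of a nitrone to an alkene.

What stays the same in the cyanomethyl member and the methoxy member is the nitrone, an open chain of three atoms, C7, N6 and O2, in which N6 carries the positive formal charge and O2 the negative one. N6 also bears a methyl group, and C7 bears an acetyl group and a hydrogen. Each alkene partner offers the double bond C4-C9, with C9 as its methylene end. In both reactions two bonds form, C7-C9 and O2-C4, and these join the ends of the nitrone to the ends of the alkene. C7-N6 drops to a single bond, and C9-C4 drops to a single bond; the drawing shows no bond breaking outright. The one group that is changed stands on C4, an atom that gains a bond: a cyanomethyl group in the cyanomethyl member, joined through its methylene carbon, and a methoxy group in the methoxy member, joined through its oxygen. Each product is a saturated five-membered ring, an isoxazolidine, made up of O2, N6, C7, C9 and C4, and it carries no formal charges.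

All barriers here come from one level, B3LYP-D3(BJ)/def2-SVP, in the gas phase; which barrier is the lower is said only for gaps over 1.0 kcal/mol; the zero of both barriers is the separated molecules; each structure is optimised at B3LYP-D3(BJ)/def2-SVP, and the harmonic frequencies are computed on it at the same level; for the free energies every molecule counts as an ideal gas at 1 atm and 298.15 K; from two separated molecules a barrier in free energy also counts the free motion that is lost when the two move as one at the saddle point, which the electronic energy leaves out. In electronic energy the calculation gives 8.1 kcal/mol for the cyanomethyl member and 6.8 kcal/mol for the methoxy member: the methoxy member has the lower one, by 1.3 kcal/mol. In free energy the barrier is 21.9 kcal/mol for the cyanomethyl member and 20.7 kcal/mol for the methoxy member; the gap is 1.2 kcal/mol, and the lower barrier is the methoxy member's. Going from electronic energy to free energy, the barrier of the cyanomethyl member moves by +13.8 kcal/mol, that of the methoxy member by +13.9 kcal/mol; the methoxy member's barrier less the cyanomethyl member's makes a gap of -1.3 kcal/mol before the change and of -1.2 kcal/mol after, a move of 0.1 kcal/mol. For the 161 pairs counted in this class, which 208 reactions make up, a barrier's move has a median size of 14.5 kcal/mol, a gap's move one of 0.5 kcal/mol, and eight of ten gaps move by no more than 0.8 kcal/mol; among the 97 pairs with a called gap in electronic energy the order is the same in free energy for 80, the other way round for none and too close to call for 17; this pair is one of those counted. For a further pair of this class, the gap in electronic energy carries over to free energy as it is, within 0.8 kcal/mol in eight cases of ten; a barrier by itself moves by 14.5 kcal/mol in the median, at least twice as far as a gap (0.5 kcal/mol); these numbers are on the change of the kind of energy alone, not on how true the harmonic treatment is. This pair's own move of the gap, 0.1 kcal/mol, lies within the 0.8 kcal/mol of eight in ten; the order of the two holds, with the methoxy member the lower in electronic energy as in free energy.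

How often such an estimate holds was counted on some computed cases of the class; for further cases it may hold less often.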